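The reaction as drawn is `COC(=O)CC[CH:9]=[O+:7][BH-:3](C)C>>COC(=O)CC[CH2:9][O:7][B:3](C)C`. As drawn, from left to right, this step is a hydride shift from boron to carbon in the Lewis adduct of a borane and a carbonyl compound. In the reactant, B3 has four neighbours, namely two methyl groups, the hydrogen H3 and the oxygen O7, and it bears the formal negative charge. O7 bears the formal positive charge and is doubly bonded to C9. Besides O7, C9 carries one hydrogen and a chain of two methylene groups that ends in a methyl ester group. The reactant is an aldehyde with dimethylborane attached at its oxygen, and the carbonyl carbon of that aldehyde is C9. The product is an uncharged alkoxydimethylborane that carries the same methyl ester group at the far end of its chain. In it, B3 has three neighbours, namely the two methyl groups and O7, and O7 has two neighbours, B3 and C9. C9 is now a methylene carbon, bearing the former H3, its original hydrogen, O7 and the chain. Neither O7 nor B3 carries a formal charge on the product side. On going from the reactant to the product, H3-C9 forms and B3-H3 breaks. C9-O7 drops to a single bond. The geometries come from B3LYP-D3(BJ)/def2-SVP and stay the same at both levels; each reaction energy is taken between the reactant and the product, each at its lowest located minimum; electronic energies in the gas phase are used throughout. This step's reaction energy reads -47.1 kcal/mol at M06-2X/def2-TZVP and -44.4 kcal/mol at ωB97M-V/def2-TZVP: the reaction energy shifts by +2.7 kcal/mol. Within the class, over 253 counted steps, shifts run from +1.8 kcal/mol to +2.6 kcal/mol in eight cases of ten, with a median of +2.2 kcal/mol; this step, one of those counted, lies over that span. With a further step of this class in hand, its reaction energy at M06-2X/def2-TZVP plus 2.2 kcal/mol stands for the one at ωB97M-V/def2-TZVP, with a margin of 0.4 kcal/mol, as far as that span reaches from the median; that margin is on the change of level alone. Worked on this step, -47.1 kcal/mol plus 2.2 kcal/mol makes -44.9 kcal/mol; the value computed at ωB97M-V/def2-TZVP is -44.4 kcal/mol, 0.5 kcal/mol away, outside the margin.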